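On the left, `COC(=O)[C:1](=[CH2:9])[CH2:2][O:3][C:6](SC)=[S:5]` carries a methyl ester group on C1, an alkene carbon joined by a double bond to the methylene carbon C9 and by a single bond to the methylene carbon C2; on the right stands `COC(=O)[C:1]([CH2:9][S:5][C:6](SC)=[O:3])=[CH2:2]`. The step drawn here, read from left to right, is a [3,3] rearrangement of an O-allylic thiono compound to the S-allylic thiolo compound, drawn as one step. In the reactant, C2 bears O3, and O3 links it to C6, a thiocarbonyl carbon that holds a methylthio group and a double bond to S5. In the product, C9 is a methylene carbon bonded to C1 and S5, C2 is the terminal methylene carbon of the alkene, and C6 is a carbonyl carbon with O3 as its oxygen, bound to S5 and to the sulfur of the methylthio group. The new bond is S5-C9, and O3-C2 is gone. C6-O3 rises to a double bond, and S5-C6 drops to a single bond. C2-C1 rises to a double bond, and C1-C9 drops to a single bond. C9, the atom that takes up S5, and C2, the atom that gives up O3, are each one bond away from C1, the carbon bearing the ester group. Electronic energies in the gas phase are used throughout; the geometries come from B3LYP-D3(BJ)/def2-SVP and stay the same at both levels; a reaction energy is the difference between the reactant and the product, each at its lowest located minimum. From B3LYP-D3(BJ)/def2-SVP to B3LYP-D3(BJ)/def2-TZVP this step's reaction energy goes from -15.2 kcal/mol to -17.7 kcal/mol; that is a shift of -2.5 kcal/mol. Over 367 counted steps of this class, the shift has its median at -2.3 kcal/mol; -2.7 kcal/mol to -1.8 kcal/mol holds eight of ten; this step is among those counted and lies inside that span. As to a further step of the class, the estimate of the reaction energy at B3LYP-D3(BJ)/def2-TZVP is the value at B3LYP-D3(BJ)/def2-SVP less 2.3 kcal/mol, usually to within 0.5 kcal/mol, that span's farthest reach from its median; such a margin covers the move from one level to the other and says nothing of the error left at the second. On this step: -15.2 kcal/mol less 2.3 kcal/mol gives -17.5 kcal/mol; the value computed at B3LYP-D3(BJ)/def2-TZVP is -17.7 kcal/mol; the difference, 0.2 kcal/mol, is inside the margin; taken over unchanged, the value at B3LYP-D3(BJ)/def2-SVP would lie 2.5 kcal/mol from the one at B3LYP-D3(BJ)/def2-TZVP.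

How often such an estimate holds was counted on some computed cases of the class; for further cases it may hold less often.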